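In `N#Cc1cccc([C@H]2C[C@H:4]3[CH:7]=[CH:6][C@@H:9]2[C:5](=O)[O:2]3)c1`, C4 carries the ring oxygen O2 and C9 carries the carbonyl carbon C5, and O2 and C5 are bonded to each other. The drawn skeleton holds a six-membered carbon ring, and this ester bridge spans it. C4 has a methylene group and the alkene carbon C7 as neighbours. C9 has the alkene carbon C6 as one neighbour and, as the other, the ring carbon that bears the aryl ring with its cyano group. C6 and C7 are joined by the one double bond of the carbon ring. The step as drawn is `N#Cc1cccc([C@H]2C[C@H:4]3[CH:7]=[CH:6][C@@H:9]2[C:5](=O)[O:2]3)c1>>O=[C:5]=[O:2].N#Cc1cccc([C@H]2C[CH:4]=[CH:7][CH:6]=[CH:9]2)c1`. The step drawn here, read from left to right, is a retro-Diels-Alder loss of carbon dioxide from the bicyclic adduct of a 2-pyrone and an alkene. Reading the two sides against each other, C9-C5 and C4-O2 break, and the carbon and oxygen of the bridge leave as carbon dioxide, in which O2-C5 rises to a double bond. In the carbon ring, C9-C6 and C7-C4 each rise to a double bond and C6-C7 drops to a single bond, so the ring ends as a diene.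

How high is the saddle point between the two ends? From where is that height counted? And what do other levels make of the same structures? Throughout, barriers are counted from the reactant at its lowest located minimum; unless something else is named they are given in electronic energy, in the gas phase, at ωB97M-V/def2-TZVP//B3LYP-D3(BJ)/def2-SVP. The step then has a 38.4 kcal/mol barrier in electronic energy above the reactant at its lowest located minimum at ωB97M-V/def2-TZVP//B3LYP-D3(BJ)/def2-SVP in the gas phase. The path itself offers a second starting point. On that footing the step shows a 38.4 kcal/mol barrier in electronic energy above the minimum at the reactant end of the path at ωB97M-V/def2-TZVP//B3LYP-D3(BJ)/def2-SVP in the gas phase.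

The same geometries also carry energies from other levels. Side by side, the barrier in electronic energy above the reactant at its lowest located minimum in the gas phase, always with the saddle point and the minima on both sides as optimised at B3LYP-D3(BJ)/def2-SVP, comes to 31.6 kcal/mol at B3LYP-D3(BJ)/def2-SVP, 38.4 kcal/mol at M06-2X/6-311+G(d,p), 39.1 kcal/mol at M06-2X/def2-TZVP, 38.7 kcal/mol at ωB97X-D/def2-SVP and 38.4 kcal/mol at ωB97M-V/def2-TZVP. Taken against the level of the geometries, in electronic energy in the gas phase, the change from B3LYP-D3(BJ)/def2-SVP to ωB97X-D/def2-SVP//B3LYP-D3(BJ)/def2-SVP raises the barrier, counted from the reactant at its lowest located minimum, by 7.1 kcal/mol. Next in the comparison, in electronic energy in the gas phase, the change from B3LYP-D3(BJ)/def2-SVP to M06-2X/6-311+G(d,p)//B3LYP-D3(BJ)/def2-SVP raises the barrier, counted from the reactant at its lowest located minimum, by 6.8 kcal/mol. The last comparison has the same form: in electronic energy in the gas phase, the change from B3LYP-D3(BJ)/def2-SVP to M06-2X/def2-TZVP//B3LYP-D3(BJ)/def2-SVP raises the barrier, counted from the reactant at its lowest located minimum, by 7.5 kcal/mol.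

Where does the step lead? The path closes with a -5.0 kcal/mol reaction energy in electronic energy between the minima at the two ends of the path at ωB97M-V/def2-TZVP//B3LYP-D3(BJ)/def2-SVP in the gas phase. The calculation also reports a -8.0 kcal/mol reaction energy in electronic energy between the minima at the two ends of the path at B3LYP-D3(BJ)/def2-SVP in the gas phase.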